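`C[N+:5](C)([O-:1])[CH2:7][CH2:2]C#N`

Five atoms make up the ring in which the bonds change: O1, N5, C7, C2 and H2. In the reactant `C[N+:5](C)([O-:1])[CH2:7][CH2:2]C#N` the negatively charged O1 is bonded to the positively charged N5, N5 carries the methylene carbon C7, C7 is joined to C2, and C2 holds both the cyano group and H2. At the saddle point these reacting atoms close into that ring of five.

What has to happen for the products `C[N:5](C)[OH:1]` and `[CH2:7]=[CH:2]C#N` to appear? H2-O1 forms. H2-C2 breaks. C7-N5 breaks. C2-C7 rises to a double bond. The hydrogen thus ends on oxygen, nitrogen keeps its two methyl groups, and the carbon chain leaves as an alkene that bears the cyano group.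

At which level were the structures found, and how are the energies counted? Here energies are given in electronic energy at B3LYP-D3(BJ)/def2-SVP in the gas phase, unless something else is named, and a barrier is counted from the reactant at its lowest located minimum. The saddle point and the minima were optimised at that level, and every other level is a single point on those structures.

How high is the climb at the geometry's own level? The calculation gives a barrier of 11.8 kcal/mol in electronic energy above the reactant at its lowest located minimum at B3LYP-D3(BJ)/def2-SVP in the gas phase.

How much does that number move when the level changes? Take the other levels by name, beginning with the one that keeps the basis set of the geometry. For that one, set against B3LYP-D3(BJ)/def2-SVP, ωB97X-D/def2-SVP//B3LYP-D3(BJ)/def2-SVP raises the barrier, counted from the reactant at its lowest located minimum, by 1.1 kcal/mol, both in electronic energy in the gas phase.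

What comes of the step to the next basis set under the same name? There, set against B3LYP-D3(BJ)/def2-SVP, ωB97X-D/def2-TZVP//B3LYP-D3(BJ)/def2-SVP raises the barrier, counted from the reactant at its lowest located minimum, by 4.5 kcal/mol, both in electronic energy in the gas phase.

And the two remaining levels? For one of them, set against B3LYP-D3(BJ)/def2-SVP, ωB97M-V/def2-TZVP//B3LYP-D3(BJ)/def2-SVP raises the barrier, counted from the reactant at its lowest located minimum, by 4.7 kcal/mol, both in electronic energy in the gas phase. For the other, set against B3LYP-D3(BJ)/def2-SVP, M06-2X/def2-TZVP//B3LYP-D3(BJ)/def2-SVP raises the barrier, counted from the reactant at its lowest located minimum, by 4.5 kcal/mol, both in electronic energy in the gas phase.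

Which barriers stand behind these shifts? In the same order of levels, the calculation gives a barrier of 12.9 kcal/mol in electronic energy above the reactant at its lowest located minimum at ωB97X-D/def2-SVP//B3LYP-D3(BJ)/def2-SVP in the gas phase. Next comes a barrier of 16.3 kcal/mol in electronic energy above the reactant at its lowest located minimum at ωB97X-D/def2-TZVP//B3LYP-D3(BJ)/def2-SVP in the gas phase. Then the calculation gives a barrier of 16.5 kcal/mol in electronic energy above the reactant at its lowest located minimum at ωB97M-V/def2-TZVP//B3LYP-D3(BJ)/def2-SVP in the gas phase. The fourth value is a barrier of 16.3 kcal/mol in electronic energy above the reactant at its lowest located minimum at M06-2X/def2-TZVP//B3LYP-D3(BJ)/def2-SVP in the gas phase.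

Where do the two separate products lie against the reactant? At the geometry's own level the calculation gives a reaction energy of 7.3 kcal/mol in electronic energy between the separate, relaxed molecules of the two sides at B3LYP-D3(BJ)/def2-SVP in the gas phase. Following the same sequence of names, it gives a reaction energy of 9.2 kcal/mol in electronic energy between the separate, relaxed molecules of the two sides at ωB97X-D/def2-SVP//B3LYP-D3(BJ)/def2-SVP in the gas phase. Then comes a reaction energy of 8.3 kcal/mol in electronic energy between the separate, relaxed molecules of the two sides at ωB97X-D/def2-TZVP//B3LYP-D3(BJ)/def2-SVP in the gas phase. The next value is a reaction energy of 8.2 kcal/mol in electronic energy between the separate, relaxed molecules of the two sides at ωB97M-V/def2-TZVP//B3LYP-D3(BJ)/def2-SVP in the gas phase. The series closes with a reaction energy of 8.9 kcal/mol in electronic energy between the separate, relaxed molecules of the two sides at M06-2X/def2-TZVP//B3LYP-D3(BJ)/def2-SVP in the gas phase.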